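Chlorine atoms on a benzene ring, together with the ring atoms and side chains of a neighbouring aromatic unit, sit next to the moving bond in each member of this set.

In each the step is a biaryl-type turn through the plane.

Each case is treated in one manner, with the axis named by its atom labels and the groups on its flanking atoms listed in turn.

OrbMol v2 (a neural network potential) produced both energies and geometries.

Compound P, `C(/C(=O)c1c(cc(cc1)OC)OC)=[CH:7]\[c:9]1[c:3](-[c:8]2[cH:1]cc(Cl)c[c:5]2Cl)[n:6]n(c1)-c1ccccc1`, is built on a pyrazole ring with a phenyl group on nitrogen. The chlorinated benzene ring is attached through C3-C8, and the neighbouring ring atom C9 carries a chain that runs through an alkene to a ketone and ends in a benzene ring with methoxy groups. Around C3-C8 of compound P, N6 is bare, C9 bears an alkene or imine carbon, C1 bears a hydrogen and C5 bears a chlorine. In the flat form of compound P C9 lines up with C1, and N6 with C5.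

Compound Q, `c1c[c:13](nn(c1=O)-c1ccccc1C)-[c:10]1n2c([n:14][c:16]1-[c:12]1[c:11](c(cc[cH:17]1)Cl)Cl)cccc2`, has a fused bicyclic imidazopyridine core that holds the chlorinated benzene ring through C16-C12. Its C10 is joined through C13-C10 to a pyridazinone ring, and that ring carries a methylphenyl group on nitrogen. Of the four atoms beside the axis of compound Q, N14 is bare, C10 bears an aryl ring, C17 bears a hydrogen and C11 bears a chlorine. In the flat form of compound Q C10 lines up with C17, and N14 with C11.

Compound R, `c1c(Cl)c(c(cn1)Cl)N/N=[CH:22]/[c:19]1[c:23]([cH:26]ccc1)-[c:21]1[c:18](ccc[c:20]1Cl)[Cl:24]`, joins a plain benzene ring to a chlorinated benzene ring through C23-C21. Its C19 holds a chain through C22, and that chain continues through a pair of linked nitrogen atoms to a chlorinated pyridine ring. Around C23-C21 of compound R, C19 bears an alkene or imine carbon, C26 bears a hydrogen, C20 bears a chlorine and C18 bears a chlorine. In the flat form of compound R C19 lines up with C18, and C26 with C20.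

How do the barriers of these molecules rank?

Each motion runs from the starting form through the saddle point to the end form, and the angle between the ring planes tracks its progress. The twist of one ring against the other of compound P is about 55° before the turn, 10° at the transition state and about 70° after the turn. A turn about C7-C9 of compound P comes with the motion. At the transition state the twist about C16-C12 of compound Q comes to 6°; it is about 55° before the turn and about 70° after the turn. A turn about C13-C10 of compound Q comes with the motion. Before the turn the angle between the two ring planes of compound R is about 90°, at the transition state 12°, after the turn about 80°.

The potential mimics ωB97M-V with def2-TZVPD.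

C22-C19 of compound R turns as well on the way.

Barriers count from the starting form, in gas-phase electronic energy.

The computation gives a barrier of 5.8 kcal/mol for compound P and a climb of 11.2 kcal/mol to the saddle point for compound Q. The last entry in the set carries a barrier of 38.0 kcal/mol for compound R.

One starting conformer of each molecule was followed.

The end minus the start of compound P comes to 0.5 kcal/mol, and the two count as level. The end of compound Q lies 1.1 kcal/mol above the start. The end minus the start of compound R is 0.1 kcal/mol, too little to call one the lower.

From the lowest barrier to the highest the order is compound P, compound Q, compound R.

On the edge where C9 of compound P faces C1, the closest contact at the transition state is H7···H1 at 1.94 Å. Where C10 of compound Q passes C17, C13···H17 closes to 2.30 Å at the saddle.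

A single saddle point was located per molecule, and more may exist.

At the saddle point, where C19 of compound R meets C18, H22···Cl24 is down to 2.58 Å.

The molecules differ in more than the groups next to the axis.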